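In `CC[N+:9](=[CH2:3])[O-:2].C/[N:5]=[CH:4]/CC(F)(F)F>>CC[N:9]1[CH2:3][N:5](C)[C@@H:4](CC(F)(F)F)[O:2]1`, the bonds to be made are C3-N5 and O2-C4, and those reduced from double to single are C3-N9 and N5-C4. The step drawn here, read from left to right, is a 1,3-dipolar cycloaddition of a nitrone to an imine. The left side holds two molecules. The nitrone `[CH2:3]=[N+:9]([O-:2])CC` has N9 at its centre, formally positive, with C3 as a methylene end double-bonded to it, O2 singly bonded and formally negative, and an ethyl group as third substituent. The imine `C/[N:5]=[CH:4]/CC(F)(F)F` carries a methyl group on N5, and its C4 bears one hydrogen and a methylene that ends in a trifluoromethyl group. The right side holds one molecule, `CC[N:9]1[CH2:3][N:5](C)[C@@H:4](CC(F)(F)F)[O:2]1`, a saturated five-membered ring with one oxygen, two nitrogens and no formal charges. In this ring, O2 is bonded to N9 and to C4, and C3 stands as a methylene between N9 and N5. N9 carries three single bonds, to O2, C3 and its ethyl group, and N5 carries single bonds to C3, C4 and its methyl group. C4 is a stereocentre, drawn with one defined configuration, with O2, N5, hydrogen and the fluorinated side chain as its four substituents. The comparison is of electronic energies in the gas phase; by reaction energy is meant the difference between the separate, relaxed molecules of the two sides; only the level of the energy changes: the geometries are those of B3LYP-D3(BJ)/def2-SVP. This step's reaction energy is -23.6 kcal/mol at B3LYP-D3(BJ)/def2-SVP and -25.8 kcal/mol at ωB97M-V/def2-TZVP: the reaction energy shifts by -2.2 kcal/mol. For this class (73 counted steps), the median shift is -2.9 kcal/mol and eight of ten fall between -5.4 kcal/mol and -1.5 kcal/mol; this step is among those counted and lies inside that span. For a further step of this class, the reaction energy at ωB97M-V/def2-TZVP is estimated as the one at B3LYP-D3(BJ)/def2-SVP less 2.9 kcal/mol, allowing 2.5 kcal/mol, as far as that span reaches from the median; that margin is on the change of level alone. Applied to this step, the rule turns -23.6 kcal/mol into -26.5 kcal/mol (less 2.9 kcal/mol), against -25.8 kcal/mol at ωB97M-V/def2-TZVP; the difference, 0.7 kcal/mol, is inside the margin.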